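Student: Which bonds have to be made and broken to get across `Fc1ccc(/[N:3]=[CH:1]/[O:6][c:7]2ccccc2)cc1>>Fc1ccc([N:3]([CH:1]=[O:6])[c:7]2ccccc2)cc1`?

Tutor: C7-N3 has to be made and C7-O6 has to be broken. The step drawn here, read from left to right, is a Chapman rearrangement. Take the reactant on the left, an aryl imidate. N3 is bonded to a fluorophenyl ring, with the fluorine para to N3, and joined by a double bond to C1. C1 bears one hydrogen and a single bond to O6. O6 in turn is bonded to C7, a ring carbon of an unsubstituted phenyl group. Now read the chain O6, C1, N3: it has three atoms, with C1 in the middle and O6 and N3 at its two ends. C7 is attached to the O6 end on the left and to the N3 end on the right, and in this step C7 passes from O6 to N3. As drawn, O6-C1 rises to a double bond and C1-N3 drops to a single bond. The product on the right is a formamide. Its nitrogen, N3, has three carbon neighbours: C1, C7 and the ring carbon para to the fluorine. Its C1 is a formyl carbon, and O6 is now a carbonyl oxygen bonded to no ring.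

The level is B3LYP-D3(BJ)/def2-SVP throughout, and the kind of energy is electronic; as its zero a barrier has the reactant at its lowest located minimum; the geometries are those optimised in the gas phase, and a solvent model enters by single-point energies on them. This step's barrier stands at 44.8 kcal/mol in the gas phase and at 42.5 kcal/mol in a conductor-like polarizable continuum model of acetonitrile: the change of medium shifts the barrier by -2.3 kcal/mol. Taking the 151 counted steps of the class together, the shift of the barrier has -2.1 kcal/mol as its median and -3.5 kcal/mol to -1.1 kcal/mol as the span of eight in ten; this step is one of the counted; it lies within that span. If a further step of this class is in question, take 2.1 kcal/mol off its barrier in the gas phase to estimate the one in the conductor-like model of acetonitrile; that estimate has a margin of 1.4 kcal/mol, the farthest that the span runs from its median; what the margin covers is the shift's spread among the counted steps, not a model's error; with 1.4 kcal/mol of margin on 2.1 kcal/mol, eight cases of ten share the sign of the shift, while its size runs from -3.5 kcal/mol to -1.1 kcal/mol. With this step's own numbers the rule reads 44.8 kcal/mol less 2.1 kcal/mol, or 42.7 kcal/mol; the barrier computed in the conductor-like model of acetonitrile is 42.5 kcal/mol, so that 0.2 kcal/mol lies between the two, inside the margin; with nothing taken off the gap would be 2.3 kcal/mol.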